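On seeing the structures the forecaster reasoned that both molecules were electron-poor. The step in question is `CS(=O)(=O)[N:3]=[N+:4]=[N-:2].C[C:1](C=O)=[CH2:9]>>CS(=O)(=O)[N:3]1[N:4]=[N:2][C@@:1](C)(C=O)[CH2:9]1`.

The step drawn here, read from left to right, is a 1,3-dipolar cycloaddition of an azide to an alkene. Of the two molecules, partner A is `CS(=O)(=O)[N:3]=[N+:4]=[N-:2]`, which bears N2, N3 and N4, and partner B is `[CH2:9]=[C:1](C)C=O`, which bears C1 and C9. Two bonds form, N3-C9 and N2-C1, and the ring of the drawn product holds five atoms: N3, N4, N2, C1 and C9. N3 carries the methylsulfonyl group, C1 carries a methyl and a formyl group, and C9 is a methylene end.

How high should the barrier be? The forecaster reasoned that the sulfonyl group drew on the azide and the formyl group on the alkene. It judged that neither frontier-orbital pairing would be strongly favoured. The forecaster concluded that the barrier above the complex of the two partners would have to be paid without help from either pairing.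

What should the two forming bonds look like at the saddle point? The forecaster reasoned that C9 was an open methylene at the end of the conjugated system. It expected N3-C9 to be the shorter forming bond. The forecaster assumed that the methyl and formyl groups on C1 would resist the approach of N2. N2-C1 should then stay the longer of the two.

And the saddle point as a whole? The forecaster judged that both forming bonds would still stand beyond their final lengths and that the pyramidalization of the alkene would be only partly developed. It concluded that the transition state would be central.

Now the calculation, starting with the cost of the climb. Energies are given in electronic energy at ωB97M-V/def2-TZVP//B3LYP-D3(BJ)/def2-SVP in the gas phase and a barrier is counted from the complex of the two partners, unless something else is named. On the one side stands 24.4 kcal/mol of electronic energy to distort partner A into its transition-state shape at B3LYP-D3(BJ)/def2-SVP in the gas phase. Partner B needs 10.5 kcal/mol of electronic energy to distort partner B into its transition-state shape at B3LYP-D3(BJ)/def2-SVP in the gas phase. Against these two costs stands an electronic interaction energy of -23.2 kcal/mol between the two distorted partners at the transition state at B3LYP-D3(BJ)/def2-SVP in the gas phase. Counted from the separated molecules, the calculation arrives at a barrier that comes to 11.7 kcal/mol in electronic energy above the separated molecules at B3LYP-D3(BJ)/def2-SVP in the gas phase. For the step from the complex, it has a barrier that comes to 19.0 kcal/mol in electronic energy above the complex of the two partners at ωB97M-V/def2-TZVP//B3LYP-D3(BJ)/def2-SVP in the gas phase. The blind forecast of 22.0 kcal/mol for the barrier in electronic energy above the complex of the two partners at ωB97M-V/def2-TZVP//B3LYP-D3(BJ)/def2-SVP in the gas phase lies 3.0 kcal/mol over the calculated value. The path ends with a -25.1 kcal/mol reaction energy in electronic energy between the minima at the two ends of the path at ωB97M-V/def2-TZVP//B3LYP-D3(BJ)/def2-SVP in the gas phase.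

What does the saddle point itself look like? It is a true saddle, with a single imaginary frequency of 397i cm-1. The bond to the methylene end stands in the optimised structure as N3-C9 at 2.02 Å at the transition state. The forecast of 2.10 Å for N3-C9 is 0.08 Å longer than the calculated value and counts as a hit. The bond to the carbon with the methyl and formyl groups appears as N2-C1 at 2.31 Å. The forecast of 2.40 Å for N2-C1 is 0.09 Å longer than the calculated value and counts as a hit. In the finished ring the calculation has N3-C9 at 1.47 Å at the product end of the path and N2-C1 at 1.51 Å.

How far has the step come at the saddle point? The bond orders are of Wiberg's kind, in the IAO basis and the charges are IAO charges, at B3LYP-D3(BJ)/def2-SVP. The two forming bonds stand as N3-C9 with a bond order of 0.40 at the transition state and N2-C1 with a bond order of 0.28. Within the azide chain there are N3-N4 with a bond order of 1.37 and N4-N2 with a bond order of 2.17, and the alkene has C9-C1 with a bond order of 1.44. Along the path the bonds change in one stage. On the way to the ring, N3-C9 has covered 42% of the way to its product bond order at the transition state. N2-C1 has covered 29% of the way to its product bond order. On average the two forming bonds stand at 35% of their change in bond order. The blind forecast that the transition state would be central does not hold: the saddle point is early.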